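I start with what the forecaster could see. It had the structures, the bonds that change, the level and the medium. It had nothing from the calculation. I look at the same drawing. The step as drawn: `C1(=C(O)C(=O)c2c(C1=O)cccc2)C[CH:8]=[O:3].[N:7]1(/[CH:10]=[CH:9]/C)[C@H]([C:5](=O)[OH:6])CCC1>>c12ccccc2C(=O)C(=C(C[C@H:8]([OH:3])[C@H:9](C)/[CH:10]=[N+:7]2\CCC[C@H]2[C:5](=O)[O-:6])C1=O)O`.

The step is an addition of a proline enamine to an aldehyde.

I read it now. The substrate carries an aldehyde, with C8 as its carbon and O3 as its oxygen. C8 stands on a methylene group attached to a ring with two ketone carbonyls and a hydroxyl group. The propanal proline enamine has a double bond between C9 and C10. C9 bears the methyl group. C10 stands on the ring nitrogen N7. The same ring carries a carboxylic acid, with C5 as its carbon and H6 on O6. Two bonds form: C8-C9 and O3-H6. One breaks: H6-O6. In the product C10-C9 is a single bond and N7-C10 a double bond. O3-C8 is a single bond there too. N7 carries a positive charge and O6 a negative one. That is what the drawing gives me.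

Here is how the forecaster reasoned. The forecaster pictured a concerted step through a cyclic arrangement. It reasoned that separated charges would be costly. It argued that a bare alkoxide next to an iminium would be very unfavourable. The forecaster concluded that proton transfer should meet the charge on O3 near the top of the barrier. It expected H6 to be stretched from O6 and not yet fully on O3. The forecaster reasoned that the charge-separated product would lie uphill or near thermoneutral. It inferred a later transition state from that. It expected a fairly advanced C8-C9 bond at a distance typical for this kind of transition state. The forecaster reasoned that partners in contact would have paid most of the entropy cost of association. It expected the remaining cost to come from the tight cyclic ordering and the lost enamine conjugation and the charge separation.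

I turn to the calculation.

The origin of both geometries and energies is OrbMol v2 (a neural network potential).

Numbers mean gas-phase free energy (1 atm, 298 K, low modes after Grimme), counted from the two partners' complex, except where stated.

The two sides of the step come first. Between them lies a reaction energy of 3.6 kcal/mol from the first minimum to the last. Then the height. The step has a barrier that comes to 15.3 kcal/mol. The blind guess of 14.0 kcal/mol for the barrier came out 1.3 kcal/mol too low. The path began from one initial conformer.

Now the new carbon-carbon bond. The product has a C8-C9 separation of 1.56 Å at the path's end, and the saddle point has C8-C9 of length 1.94 Å in the transition state. The guess of 2.02 Å for C8-C9 lay 0.08 Å too long.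

Bond orders are Wiberg's, computed with GFN2-xTB. The carbon frame comes next. The saddle point shows a bond order of 0.46 for C8-C9 in the transition state, a bond order of 1.34 for C10-C9 and a bond order of 1.43 for N7-C10. At the two oxygens of the reacting groups, the same picture holds a bond order of 1.40 for O3-C8 and a bond order of 1.27 for O6-C5. For the proton, I read a bond order of 0.62 for H6-O6 and a bond order of 0.22 for O3-H6.

I stay with H6. The product places it on O3, with O3-H6 at 0.99 Å at the end of the path, and the saddle point has an O3-H6 separation of 1.40 Å in the transition state. On the other side stands O6. The reactant has H6-O6 at 0.98 Å at the path's start, and the saddle point has H6-O6 measuring 1.06 Å at the transition state. The forecast of 1.20 Å for H6-O6 was 0.14 Å too long. The potential imitates ωB97M-V in def2-TZVPD. To match DFT on steps of this kind, the energy of the saddle point was lowered by three tenths of a kcal/mol.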